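I start at the carbonyl oxygen of `[cH:4]1[c:1]([c:3]2c(cccc2)cc1)-[c:6]1[c:2]([CH3:8])cc(c(c([cH:7]1)O)=O)O`, compound P. OrbMol v2 (a neural network potential) provided the geometries and energies. Back to that oxygen: its carbon sits in a seven-membered ring, between a pair of carbons that each carry a hydroxyl group. I walk round this ring, past an unsubstituted carbon, and reach C2 with its methyl group. The next atom is C6. From C6 the bond C6-C1 carries me into a naphthalene unit. Next to the axis of compound P, C2 bears a methyl group, C7 bears a hydrogen, C3 belongs to a fused ring and C4 bears a hydrogen.

Now `[c:13]1(-[c:12]2[cH:16]ccc3[c:14]2[n:10]nc(C(NCCC)=O)c3N)[c:15](ccc[cH:9]1)C`, compound Q. I start at the propyl end. The chain ends at an amide nitrogen. The amide carbon sits on a six-membered ring that holds adjacent nitrogens and an amino group. That ring is fused to a benzene ring. From C12 on this benzene ring, the bond C12-C13 carries me into a separate benzene ring. Of the four atoms beside the axis of compound Q, C14 belongs to a fused ring, C16 bears a hydrogen, C15 bears a methyl group and C9 bears a hydrogen.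

Each shows a biaryl-type turn through the plane. Each axis is a single bond between ring carbons. In each, the methyl group and the fused ring lie on opposite sides of the axis. The rings differ. In compound P the methyl group sits on the seven-membered ring. In compound Q it sits on a benzene ring, and N10 is bonded to C14 on the fused side.

I take compound P and follow its neighbours. Going through the plane brings C2 of compound P past C4 and C7 past C3. At the outset the twist about C6-C1 of compound P is about 80°, at the top 7°, at the finish about 85°. At the top, where C2 of compound P meets C4, H8···H4 is down to 2.00 Å. Now I turn to the energy. Counting starts at the starting form, in gas-phase electronic energy. The path crosses a saddle point 26.7 kcal/mol above the start for compound P. One starting conformer of each molecule was followed. The end of compound P lies at 0.1 kcal/mol against the start, which counts as level. The potential approximates ωB97M-V/def2-TZVPD.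

I move on to compound Q. At the top C14 of compound Q faces C9 and C16 faces C15. At the outset the twist of one ring against the other of compound Q is about 65°, at the top 0°, at the finish about 65°. Where C14 of compound Q passes C9, the nearest approach is N10···H9 at 1.95 Å. I count a climb of 16.0 kcal/mol to the saddle point for compound Q. The end minus the start of compound Q is 0.0 kcal/mol, too little to call one the lower. One transition state was computed in each molecule, and more may exist. Now I set the barriers side by side. Compound Q passes over a barrier 10.7 kcal/mol lower than that of compound P. I go back to the drawings. These are different molecules, so a gap in barrier need not come from the axis alone.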